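Question: how high is the barrier for the ring opening `C[C:8]1(C)N=C[O:4][CH2:2]1>>C[CH:8](C)/N=C\[O+:4]=[CH-:2]`, and by how much does that number move when the same stationary points are evaluated at other levels of theory?

Answer. Three bonds have to be dealt with as drawn: C8-H2 forms, C2-H2 breaks, and C8-C2 breaks. The reactant `C[C:8]1(C)N=C[O:4][CH2:2]1` is a five-membered ring in which C8 carries two methyl groups and is bonded to the ring nitrogen and to C2, while C2 carries H2 and is bonded to O4. When C8-C2 breaks the ring is opened, and H2 passes from C2 to C8, so that C8 ends as the central carbon of an isopropyl group on nitrogen. The product `C[CH:8](C)/N=C\[O+:4]=[CH-:2]` is an open chain, drawn with a formal positive charge on O4 and a formal negative charge on C2. At the saddle point the reacting atoms C8, C2 and H2 form a ring of three atoms.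

Which numbers are wanted? What does the climb to this saddle point cost at the level of the geometry, what does the dispersion term contribute to it, and what do the other two functionals give? A convention comes before any energy: what follows is electronic energy at B3LYP-D3(BJ)/def2-SVP in the gas phase wherever nothing else is named, with each barrier counted from the minimum at the reactant end of the path.

For the geometry's own level the calculation gives a barrier of 85.2 kcal/mol in electronic energy above the minimum at the reactant end of the path at B3LYP-D3(BJ)/def2-SVP in the gas phase. The energy of the open-chain product comes out as a reaction energy of 81.6 kcal/mol in electronic energy between the minima at the two ends of the path at B3LYP-D3(BJ)/def2-SVP in the gas phase.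

Now the same functional with its dispersion term left off. The calculation gives a barrier of 85.2 kcal/mol in electronic energy above the minimum at the reactant end of the path at B3LYP/def2-SVP//B3LYP-D3(BJ)/def2-SVP in the gas phase. By the calculation, at B3LYP-D3(BJ)/def2-SVP, in electronic energy, the D3(BJ) dispersion term moves the barrier, counted from the minimum at the reactant end of the path, by 0.0 kcal/mol, which counts as about the same. The reaction energy here is given as a reaction energy of 80.9 kcal/mol in electronic energy between the minima at the two ends of the path at B3LYP/def2-SVP//B3LYP-D3(BJ)/def2-SVP in the gas phase.

Next comes the second functional, with its triple-zeta basis set. The calculation gives a barrier of 88.3 kcal/mol in electronic energy above the minimum at the reactant end of the path at M06-2X/def2-TZVP//B3LYP-D3(BJ)/def2-SVP in the gas phase. Against the geometry's own level, going from B3LYP-D3(BJ)/def2-SVP to M06-2X/def2-TZVP//B3LYP-D3(BJ)/def2-SVP, in electronic energy in the gas phase, raises the barrier, counted from the minimum at the reactant end of the path, by 3.1 kcal/mol. For the product the calculation gives a reaction energy of 81.6 kcal/mol in electronic energy between the minima at the two ends of the path at M06-2X/def2-TZVP//B3LYP-D3(BJ)/def2-SVP in the gas phase.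

The third functional uses that triple-zeta basis set too. The calculation gives a barrier of 88.5 kcal/mol in electronic energy above the minimum at the reactant end of the path at ωB97M-V/def2-TZVP//B3LYP-D3(BJ)/def2-SVP in the gas phase. For the product it gives a reaction energy of 81.8 kcal/mol in electronic energy between the minima at the two ends of the path at ωB97M-V/def2-TZVP//B3LYP-D3(BJ)/def2-SVP in the gas phase. As for the shift of the barrier, going from B3LYP-D3(BJ)/def2-SVP to ωB97M-V/def2-TZVP//B3LYP-D3(BJ)/def2-SVP, in electronic energy in the gas phase, raises the barrier, counted from the minimum at the reactant end of the path, by 3.3 kcal/mol.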